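`Fc1ccc([C:1]2=[C:2](Cl)[C:10](=[O:8])[C:7](=[O:3])[O:5]2)cc1>>[O+:3]#[C-:7].Fc1ccc([C:1](=[O:5])[C:2](Cl)=[C:10]=[O:8])cc1`

`N#Cc1cccc([C:1]2=[C:2](Cl)[C:10](=[O:8])[C:7](=[O:3])[O:5]2)c1>>N#Cc1cccc([C:1]([C:2](Cl)=[C:10]=[O:8])=[O:5])c1.[C-:7]#[O+:3]`

The two reactions drawn here belong to one class: read from left to right, each is a loss of carbon monoxide from a furan-2,3-dione to an alpha-oxoketene.

The 4-fluorophenyl member and the 3-cyanophenyl member share one reacting core. Each reactant holds a five-membered ring of four carbons and one oxygen, with two adjacent carbonyl groups. Round the ring the labels run C1, C2, C10, C7, O5, and O5 closes the ring back to C1. C1 bears the aryl group, C2 bears the chlorine, and C2-C1 is the ring's carbon-carbon double bond. C10 carries O8 and C7 carries O3, each as a carbonyl oxygen. Two bonds break, O5-C7 and C7-C10, and no bond forms as drawn. C7 departs with O3, and C7-O3 rises to a triple bond. O5 stays on C1, and O5-C1 rises to a double bond. C2-C1 drops to a single bond, and C10-C2 rises to a double bond. The products are carbon monoxide, made of C7 and O3, and an open-chain alpha-oxoketene. In that ketene, C1 is a ketone carbon bearing the aryl group, and C2 bears the chlorine and is joined to C10, with O8 at the end of the chain. The one change between the two reactions is the aryl group on C1. It is bonded directly to C1, where no drawn bond forms or breaks, and C1 stands next to O5, one end of the breaking O5-C7. In the 4-fluorophenyl member the fluorine stands para to the ring carbon joined to C1; in the 3-cyanophenyl member the cyano group stands meta to it.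

One set of geometries, from the gas phase, serves both media; either member's barrier starts from the reactant at its lowest located minimum; no lower barrier is named where the two lie within 1.0 kcal/mol; the numbers compared are electronic energies at B3LYP-D3(BJ)/def2-SVP. The 4-fluorophenyl member comes to a barrier of 35.4 kcal/mol in the gas phase, the 3-cyanophenyl member to one of 34.1 kcal/mol, a gap of 1.3 kcal/mol with the 3-cyanophenyl member as the lower. For the 4-fluorophenyl member the barrier in a conductor-like polarizable continuum model of toluene is 37.0 kcal/mol, for the 3-cyanophenyl member it is 35.5 kcal/mol; the 3-cyanophenyl member's is the lower by 1.5 kcal/mol. The change from the gas phase to the conductor-like model of toluene moves the 4-fluorophenyl member's barrier by +1.6 kcal/mol and the 3-cyanophenyl member's by +1.4 kcal/mol; the gap between the two, counted as the 3-cyanophenyl member's barrier less the 4-fluorophenyl member's, changes from -1.3 kcal/mol to -1.5 kcal/mol, by 0.2 kcal/mol. For the 345 pairs counted in this class, which 238 reactions make up, a single barrier moves by a median of 1.6 kcal/mol, the gap of a pair by a median of 0.2 kcal/mol, signs left aside; eight of ten gaps keep within 0.5 kcal/mol; the order that is called in the gas phase, in 196 pairs, stands in the conductor-like model of toluene in 185, is turned round in none and is too close to call in 11; this pair is one of those counted. If a further pair of this class is in question, take the gap in the gas phase as the estimate of the gap in the conductor-like model of toluene, usually to within 0.5 kcal/mol; against a gap's 0.2 kcal/mol, a barrier's own median move is 1.6 kcal/mol: twice as much or more; these numbers leave aside how near the continuum model comes to the truth. This pair's own move of the gap, 0.2 kcal/mol, lies within the 0.5 kcal/mol of eight in ten; and the order stands: the lower barrier is the 3-cyanophenyl member's in the gas phase and in the conductor-like model of toluene.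

How often such an estimate holds was counted on some computed cases of the class; for further cases it may hold less often.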